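I start from the drawing: `c1c[c:8]c(cc1Cn1cnc2c(nc(C(F)(F)F)nc21)N(C)C)N(C[CH:3]=[CH2:9])C=O>>c1n(c2nc(C(F)(F)F)nc(c2n1)N(C)C)Cc1cc2[c:8]([CH2:9][CH:3]CN2C=O)cc1`. C8 is a ring carbon that bears the radical. Its neighbour on the ring carries a nitrogen, and that nitrogen holds a formyl group and an allyl group. C3 is the inner alkene carbon of the allyl group, joined to the methylene on nitrogen. C9 is the terminal alkene carbon, a methylene end. So I commit: C9-C8 forms, and C9-C3 becomes a single bond. In the product the radical sits on C3. As drawn, the step is a six-membered ring closure by an aryl radical onto an allyl group.

What would one expect from the structures? The forecaster reasoned that aryl radicals are very reactive. It thought that addition to an unactivated alkene should be strongly exothermic. The forecaster expected an early saddle point with a long forming bond. The forecaster thought the ring constraint would tighten that bond slightly. The forecaster argued that the tether would add some cost. It expected a barrier above that of an intermolecular addition.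

Now the geometry. I take the alkene bond in the reactant and find C9-C3 at 1.32 Å at the reactant end of the path. The saddle point comes next. The computed structure has C9-C8 at 2.33 Å in the transition state, along with C9-C3 at 1.35 Å in the transition structure. The guess of 2.32 Å for C9-C8 ended up 0.01 Å too short. In the product I read C9-C8 at 1.51 Å in the path's last minimum and C9-C3 at 1.49 Å at the path's product end.

How high is the climb? For energies, the measure is gas-phase electronic energy, from the starting minimum. The neural network potential OrbMol v2 supplied both geometries and energies. This step has a 4.9 kcal/mol barrier. The blind forecast of 7.0 kcal/mol for the barrier lay 2.1 kcal/mol too high. My last question is where the step lands. The computation yields a -39.6 kcal/mol reaction energy from one end of the path to the other. The barrier belongs to a single starting conformer. The potential was trained to match ωB97M-V/def2-TZVPD.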